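Where between reactant and product does the saddle point of this step lie?

I write the step down: `CC(C)(C)[N+:6]([B-:8](F)(F)[CH2:2][CH:9]=[CH2:5])=[CH2:7]>>CC(C)(C)[N:6]([B:8](F)F)[CH2:7][CH2:5][CH:9]=[CH2:2]`. As drawn, from left to right, this step is a transfer of the allyl group from boron to the imine carbon within the adduct of an allylborane with an imine, over a ring of six, giving an aminoborane.

I read the left side atom by atom. B8 carries two fluorine atoms, the allyl chain through C2, and N6. N6 carries a tert-butyl group and a double bond to the methylene end C7. The formal charges are plus on N6 and minus on B8. In the chain, C2 is joined to C9, and C9 is doubly bonded to the terminal C5.

Now the right side. C5-C7 forms. C2-B8 breaks. C5-C9 drops to a single bond. C9-C2 rises to a double bond. N6-C7 drops to a single bond. I trace the atoms that take part: B8, C2, C9, C5, C7, N6, and back to B8. At the transition state they form a ring of six, and the calculation finds it a boat.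

I start with the bond that must break. The reactant has C2-B8 measuring 1.63 Å at the reactant end of the path. The saddle point has C5-C7 at 2.13 Å and C2-B8 at 1.96 Å at the transition state.

Lengths alone leave me short of a measure of progress, so I turn to bond orders. The charges are IAO charges and the bond orders are of Wiberg's kind, in the IAO basis, at B3LYP-D3(BJ)/def2-SVP. The optimised structure has a C5-C7 bond order of 0.44 at the transition state and a C2-B8 bond order of 0.48. The two forming and breaking bonds have made 44% of their change in bond order on average.

Which of the two has come further? C2-B8 and C5-C7 are about equally far along at the transition state, with a synchronicity of 1.00 at the transition state.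

That brings me back to my question. The saddle point is central, and the path runs in one stage.

Does charge on the methylene end C7 shift on the way there? I set the two points side by side: C7 with a charge of -0.06 e at the reactant end of the path and C7 with a charge of -0.11 e at the transition state.

How high is the climb? Unless something else is named, an energy here is an electronic energy at ωB97M-V/def2-TZVP on geometries from B3LYP-D3(BJ)/def2-SVP in the gas phase and a barrier is counted from the minimum at the reactant end of the path. For this step the calculation gives a barrier of 18.6 kcal/mol at ωB97M-V/def2-TZVP//B3LYP-D3(BJ)/def2-SVP in the gas phase, in electronic energy, above the minimum at the reactant end of the path.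

Where does the step end? It ends with a reaction energy of -21.7 kcal/mol at ωB97M-V/def2-TZVP//B3LYP-D3(BJ)/def2-SVP in the gas phase, in electronic energy, between the minima at the two ends of the path.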